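Study note on this step, starting from the groups on the reacting atoms as drawn: `C/[N:2]=[N+:8](\C)[N-:4]c1cc(F)cc(F)c1.C[C:9]#[CH:1]>>C[N:2]1[N:8](C)[N:4](c2cc(F)cc(F)c2)[C:9](C)=[CH:1]1`.

The step drawn here, read from left to right, is a 1,3-dipolar cycloaddition of an azimine to an alkyne.

The azimine on the left is an open chain of three nitrogens. N2 at one end carries a methyl group and is double-bonded to the central N8. N8 carries a second methyl group and the formal plus charge. N4 at the other end carries the formal minus charge and a phenyl ring with a fluorine at each of its two meta positions. The alkyne on the left is a chain of three carbons: C1 is the terminal carbon with its one hydrogen, and C9 is the internal carbon with a methyl group.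

Two bonds form between the two molecules. N2-C1 joins the methyl-bearing end nitrogen to the terminal carbon, and N4-C9 joins the aryl-bearing nitrogen to the methyl-bearing alkyne carbon. Both sides hold the same atoms, and no fragment leaves. N2-N8 drops to a single bond. C1-C9 is a triple bond on the left and a double bond on the right. The product `C[C:9]1=[CH:1][N:2](C)[N:8](C)[N:4]1c1cc(F)cc(F)c1` is one neutral molecule, a five-membered ring of three nitrogens and two carbons. Each ring nitrogen has three single bonds and no formal charge. The methyl group on C9 now stands next to the aryl group on N4, and the hydrogen on C1 next to the methyl group on N2.

Electronic energies in the gas phase are used throughout; by reaction energy is meant the difference between the separate, relaxed molecules of the two sides; both levels are run on one set of geometries, from B3LYP-D3(BJ)/def2-SVP. At M06-2X/def2-TZVP this step's reaction energy is -60.9 kcal/mol; at ωB97M-V/def2-TZVP it is -63.9 kcal/mol; the shift is -3.0 kcal/mol. Over 413 counted steps of this class, the same change of level shifts the reaction energy by -2.8 kcal/mol in the median, by -3.7 kcal/mol to -1.8 kcal/mol in eight of ten; among those counted, this step lies inside that span. For a further step in this class, the estimate of the reaction energy at ωB97M-V/def2-TZVP is the value at M06-2X/def2-TZVP less 2.8 kcal/mol, give or take 1.0 kcal/mol, as far as that span reaches from the median; such a margin covers the move from one level to the other and says nothing of the error left at the second. This step by the rule: -60.9 kcal/mol less 2.8 kcal/mol comes to -63.7 kcal/mol, where ωB97M-V/def2-TZVP gives -63.9 kcal/mol; the difference, 0.2 kcal/mol, is inside the margin.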